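Can you walk me through what changes, atom by atom, in this step: `C[C:4](=[S:6])[O:8][c:7]1cccc(-c2cccc(F)c2)c1>>C[C:4]([S:6][c:7]1cccc(-c2cccc(F)c2)c1)=[O:8]`?

Gladly, and we begin with the neighbours of the reacting atoms. C4 carries a methyl group, and C7 is a carbon of a benzene ring, flanked by two ring carbons that each bear a hydrogen.

The step drawn here, read from left to right, is a 1,3 shift of an aryl group from oxygen to sulfur in O-aryl thiono compounds.

On the left stands a thiono ester. C4 is double-bonded to S6 and single-bonded to O8, and O8 carries the aryl group through C7. That aryl group is a biaryl: a second benzene ring is attached at the meta position relative to C7, and this second ring has one fluorine, meta to the bond that joins the two rings.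

On the right stands a thioester, with the aryl group on sulfur. The C7-S6 bond is new on the product side, and the C7-O8 bond is gone. Between the remaining partners, C4-S6 drops to a single bond and O8-C4 rises to a double bond. S6 has one bonded partner on the left, namely C4, and two on the right, namely C4 and C7. O8 shows the reverse count: two bonded partners on the left, namely C4 and C7, and one on the right, namely C4.

All energies are electronic energies in the gas phase; reaction energies are differences between the reactant and the product, each at its lowest located minimum; both levels are run on one set of geometries, from B3LYP-D3(BJ)/def2-SVP. At B3LYP-D3(BJ)/def2-SVP this step's reaction energy is -11.2 kcal/mol; at ωB97M-V/def2-TZVP it is -12.4 kcal/mol: a shift of -1.2 kcal/mol. Among the 253 steps counted for this class, the shift has its median at -1.4 kcal/mol; -1.9 kcal/mol to -1.0 kcal/mol holds eight of ten; among those counted, this step lies inside that span. Given a further step of the class, the reaction energy at ωB97M-V/def2-TZVP is estimated as the one at B3LYP-D3(BJ)/def2-SVP less 1.4 kcal/mol, with a margin of 0.5 kcal/mol, as far as that span reaches from the median; what the margin covers is the shift's spread among the counted steps, not the error of either level. Worked on this step, -11.2 kcal/mol less 1.4 kcal/mol makes -12.6 kcal/mol; the value computed at ωB97M-V/def2-TZVP is -12.4 kcal/mol; the difference, 0.2 kcal/mol, is inside the margin; if the 1.4 kcal/mol is left out, the gap comes to 1.2 kcal/mol.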